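`CC(=O)[CH:4]=[N+:7]=[N-:1].C[Si](C)(C)OC[C:2]#[CH:8]`

Five atoms make up the ring to watch here: C4, N7 and N1 from the diazo compound, C2 and C8 from the alkyne. As drawn, the whole reaction is `CC(=O)[CH:4]=[N+:7]=[N-:1].C[Si](C)(C)OC[C:2]#[CH:8]>>CC(=O)[C@@H:4]1[N:7]=[N:1][CH:8]=[C:2]1CO[Si](C)(C)C`. The step drawn here, read from left to right, is a 1,3-dipolar cycloaddition of a diazo compound to an alkyne.

Reactants, one at a time. In `CC(=O)[CH:4]=[N+:7]=[N-:1]` C4 carries one hydrogen and the acetyl group and is double-bonded to N7, and N7 is double-bonded to the terminal N1; N7 has the formal plus charge, N1 the formal minus charge. In `[CH:8]#[C:2]CO[Si](C)(C)C` C2 and C8 share the triple bond. C8 is the terminal carbon with its hydrogen, and C2 carries the methylene group, which is joined through oxygen to the trimethylsilyl group.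

Now the other side, `CC(=O)[C@@H:4]1[N:7]=[N:1][CH:8]=[C:2]1CO[Si](C)(C)C`, where a five-membered ring is closed. Two bonds form: C4-C2 and N1-C8. C4-N7 drops to a single bond. C2-C8 is a triple bond on the reactant side and a double bond on the product side. In the product C4 has the acetyl group, its hydrogen, N7 and C2 as its four neighbours. At the transition state the carbonyl group on C4 is s-trans, with its oxygen on the side of its bond to C4 away from the double bond C4-N7.

Two conventions for these notes. By bond order is meant the Wiberg bond order in the IAO basis, by charge the IAO charge. Unless something else is named, an energy here is an electronic energy at B3LYP-D3(BJ)/def2-SVP in the gas phase and a barrier is counted from the complex of the two partners.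

Where does the transition state lie? The transition state lies at 34% of the stretch of the path in which the bonds change. Look at C4-C2 and N1-C8 at that point. 34% into the stretch of the path in which the bonds change, the electronic energy at B3LYP-D3(BJ)/def2-SVP in the gas phase stands at 20.5 kcal/mol above the complex of the two partners; C4-C2 is 2.28 Å long (bond order 0.29), N1-C8 is 2.19 Å long (0.32).

How far have the forming bonds come there? At the transition state the two forming bonds stand, on average, at 28% of their change in bond order; under 40% counts as early and over 60% as late, so it is early; the per cent of the stretch measures something else, the place on the way.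

How high is the climb to it? The calculation gives a barrier of 20.5 kcal/mol at B3LYP-D3(BJ)/def2-SVP in the gas phase, in electronic energy, above the complex of the two partners. Next to it stands a barrier of 23.5 kcal/mol at ωB97M-V/def2-TZVP//B3LYP-D3(BJ)/def2-SVP in the gas phase, in electronic energy, above the complex of the two partners.

Do C4-C2 and N1-C8 change together or one after the other? Along the path C4-C2 and N1-C8 change together. Where does each of them reach the middle of its change? C4-C2 reaches half of its change at 50% of the stretch of the path in which the bonds change, and N1-C8 reaches half of its change at 52% of that stretch. The path has a single stage.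

Then look again at C4-C2 and N1-C8. 98% into the stretch of the path in which the bonds change, the electronic energy at B3LYP-D3(BJ)/def2-SVP in the gas phase stands at 31.3 kcal/mol below the complex of the two partners; C4-C2 is 1.57 Å long (bond order 0.96), N1-C8 is 1.53 Å long (1.04). The point at 98% of that stretch is not the path's end: its energy stands 10.1 kcal/mol above the minimum at the product end of the path. The whole step comes with a -41.4 kcal/mol reaction energy at B3LYP-D3(BJ)/def2-SVP in the gas phase, in electronic energy, between the minima at the two ends of the path.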